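What has to be known about the reacting atoms, before any energy? Start with the groups they carry. The thiocarbonyl compound `FC(F)(F)C1(C(F)(F)F)C[C:1](=[S:9])C1` has a four-membered carbon ring, and S9 is double-bonded to the ring atom C1. C1 has a methylene group on each side, and the ring carbon across from C1 bears two trifluoromethyl groups. In the partner `C[C:10](=[O:5])[O:8][OH:4]`, O8 is bonded to C10 and to O4, and O4 carries H4. C10 also bears O5 through a double bond, along with a methyl group.

The step as drawn is `FC(F)(F)C1(C(F)(F)F)C[C:1](=[S:9])C1.C[C:10](=[O:5])[O:8][OH:4]>>FC(F)(F)C1(C(F)(F)F)C[C:1](=[S:9]=[O:4])C1.C[C:10]([OH:5])=[O:8]`. As drawn, from left to right, this step is an oxidation of a thiocarbonyl compound at sulfur to a sulfine (a thiocarbonyl oxide) by a peracid.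

Which bonds have to change? O4 ends on S9 and H4 ends on O5, so S9-O4 forms and H4-O5 forms, while O4-H4 breaks and O4-O8 breaks. C10-O5 drops to a single bond, and O8-C10 rises to a double bond.

The saddle point and the minima on both sides were optimised at B3LYP-D3(BJ)/def2-SVP, and every other level here is a single point on those geometries. A sceptic asks two things of this. How high is the barrier at each level? And how far does each number stand from that of the geometry's own level?

Energies are given in electronic energy at B3LYP-D3(BJ)/def2-SVP in the gas phase and a barrier is counted from the separated molecules, unless something else is named. The starting value is a barrier that comes to 8.6 kcal/mol above the separated molecules, in electronic energy at B3LYP-D3(BJ)/def2-SVP in the gas phase. Now take a different functional on the same basis set. This calculation yields a barrier that comes to 12.4 kcal/mol above the separated molecules, in electronic energy at PBE0-D3(BJ)/def2-SVP//B3LYP-D3(BJ)/def2-SVP in the gas phase. A third functional, again on that basis set, brings a barrier that comes to 19.5 kcal/mol above the separated molecules, in electronic energy at ωB97X-D/def2-SVP//B3LYP-D3(BJ)/def2-SVP in the gas phase. What remains is that third functional on another basis set, and there the step has a barrier that comes to 18.9 kcal/mol above the separated molecules, in electronic energy at ωB97X-D/def2-TZVP//B3LYP-D3(BJ)/def2-SVP in the gas phase.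

What about the two ends of the path, the separated molecules on each side? The calculation at the geometry's own level finds a reaction energy of -33.2 kcal/mol between the separate, relaxed molecules of the two sides, in electronic energy at B3LYP-D3(BJ)/def2-SVP in the gas phase. The second functional brings a reaction energy of -34.2 kcal/mol between the separate, relaxed molecules of the two sides, in electronic energy at PBE0-D3(BJ)/def2-SVP//B3LYP-D3(BJ)/def2-SVP in the gas phase. Next comes a reaction energy of -33.4 kcal/mol between the separate, relaxed molecules of the two sides, in electronic energy at ωB97X-D/def2-SVP//B3LYP-D3(BJ)/def2-SVP in the gas phase. The change of basis set brings a reaction energy of -47.0 kcal/mol between the separate, relaxed molecules of the two sides, in electronic energy at ωB97X-D/def2-TZVP//B3LYP-D3(BJ)/def2-SVP in the gas phase.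

That leaves the second question, the distance of each barrier from the starting value, taken in the same order. Set against B3LYP-D3(BJ)/def2-SVP, PBE0-D3(BJ)/def2-SVP//B3LYP-D3(BJ)/def2-SVP raises the barrier, counted from the separated molecules, by 3.8 kcal/mol; both barriers are in electronic energy in the gas phase. For the third functional on the same basis set, set against B3LYP-D3(BJ)/def2-SVP, ωB97X-D/def2-SVP//B3LYP-D3(BJ)/def2-SVP raises the barrier, counted from the separated molecules, by 10.9 kcal/mol; both barriers are in electronic energy in the gas phase. And for the remaining level, set against B3LYP-D3(BJ)/def2-SVP, ωB97X-D/def2-TZVP//B3LYP-D3(BJ)/def2-SVP raises the barrier, counted from the separated molecules, by 10.3 kcal/mol; both barriers are in electronic energy in the gas phase.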